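The forecaster thought at once of a five-membered ring that would come apart into two fragments. The ring is `[O:4]1[O:5][O:1][CH2:9][CH2:3]1`: three oxygens in a row, O4, O5 and O1, closed by the two methylene carbons C9 and C3. On the product side stand `[O:4]=[CH2:3]` and `[O-:5][O+:1]=[CH2:9]`. To get there, C9-C3 breaks and O5-O4 breaks. What remains of the ring is redrawn: O4-C3 rises to a double bond in the small carbonyl fragment, C9-O1 rises to a double bond in the other fragment, and O5 ends as the terminal oxygen with the formal negative charge.

The forecaster reasoned that the oxygen-oxygen bond is the weaker of the two breaking bonds and that its lone-pair repulsion would ease as it stretches. It therefore expected that bond to be stretched further at the saddle point than the carbon-carbon bond. The forecaster argued that plain methylene groups offer no stabilizing substituent, so the carbon-carbon bond should be only moderately stretched. On the energy, the forecaster reasoned that two strong double bonds would be won while a weak single bond is given up along with the carbon-carbon bond, so the barrier should stay below the cost of a plain carbon-carbon homolysis. The forecaster judged that the charge-separated fragment would be costly to make, so the step should run against the energy. From that it expected a transition state past the midpoint, with the ring already opened to a good extent, and its guess was late.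

Now to the geometry that the calculation gives. The starting ring has C9-C3 measuring 1.56 Å at the reactant end of the path and O5-O4 measuring 1.44 Å. At this level the saddle point shows lengths of 1.94 Å for C9-C3 and 2.13 Å for O5-O4 at the transition state. How far the bonding itself has gone takes a definition: charges are IAO charges and bond orders are Wiberg bond orders in the IAO basis, at B3LYP-D3(BJ)/def2-SVP. With that in hand, the calculation gives a C9-C3 bond order of 0.49 at the transition state and an O5-O4 bond order of 0.32. For the two bonds that stay in the fragments it gives a C9-O1 bond order of 1.23 and an O4-C3 bond order of 1.54. As a share of the whole change, C9-C3 stands at 50% of its change in bond order, and O5-O4 stands at 67% of its change in bond order. At this level, at the transition state, O5-O4 is further along than C9-C3. As for the course of the path, along the path the bonds change in one stage. The charges tell where the electrons go as the oxygen chain is cut. At this level O5 starts as O5 with a charge of -0.05 e at the reactant end of the path and becomes O5 with a charge of -0.22 e at the transition state.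

The question of cost comes next, and it needs a convention: barriers are counted from the reactant at its lowest located minimum; unless something else is named they are given in electronic energy, in the gas phase, at B3LYP-D3(BJ)/def2-TZVP//B3LYP-D3(BJ)/def2-SVP. At this level the ring opening has a barrier of 19.5 kcal/mol. For the balance of the two sides the calculation gives a reaction energy of 6.0 kcal/mol between the separate, relaxed molecules of the two sides at B3LYP-D3(BJ)/def2-TZVP.

That leaves the guesses, taken one at a time. On the carbon-carbon distance: the blind forecast of 2.05 Å for C9-C3 at the transition state came out 0.11 Å too long, which counts as a hit. On the oxygen-oxygen distance: the forecast of 2.25 Å for O5-O4 came out 0.12 Å too long, which counts as a hit. On the energy: the blind forecast of 19.0 kcal/mol for the barrier at B3LYP-D3(BJ)/def2-TZVP came out 0.5 kcal/mol too low, which counts as a hit. On the place of the saddle point along the path: the blind forecast that the transition state would be late does not hold: this is a central transition state.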